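Both paths start from the same cyclobutenone, `CCOC(=O)[C:8]1=[CH:7][C:6](=O)[C@@H:5]1[Si](C)(C)C`, and both open it at the same bond; what differs is the geometry of the alkene that comes out. The drawn reactant is a four-membered ring of C5, C6, C7 and C8. C6 is the ketone carbon, C5 carries the trimethylsilyl group and one hydrogen, and C8 carries the ester group, with a ring double bond between C7 and C8. For the E-alkene path the step is drawn as `CCOC(=O)[C:8]1=[CH:7][C:6](=O)[C@@H:5]1[Si](C)(C)C>>CCOC(=O)/[C:8]([CH:7]=[C:6]=O)=[CH:5]/[Si](C)(C)C`. The Z-alkene path ends instead at `CCOC(=O)/C(C=C=O)=C\[Si](C)(C)C`.

On both paths C6-C5 breaks. C6 stays bound to its oxygen and to C7, and C5 stays bound to C8, so the four ring atoms become an open chain running C6, C7, C8, C5, with a ketene at one end and the silyl-bearing alkene carbon at the other. For the computed side of these changes, bond orders are Wiberg bond orders in the IAO basis, at B3LYP-D3(BJ)/def2-SVP. On those orders, C6-C7 and C8-C5 gain double-bond character from one end of the path to the other, and C7-C8 drops to a single bond.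

The bonds are alike on the two paths, and each path goes by the name of its alkene. Three questions stand open. How stretched is C6-C5 at each transition state? How high is each barrier above the shared reactant? And how do the two products compare in energy?

Take the E-alkene path first: its optimised saddle point shows C6-C5 at 2.12 Å at the E-alkene transition state. Turning to the other path, the calculation has C6-C5 at 2.10 Å at the Z-alkene transition state.

Now the heights of the two barriers, for which what follows is electronic energy at ωB97M-V/def2-TZVP on geometries from B3LYP-D3(BJ)/def2-SVP in the gas phase wherever nothing else is named, with each barrier counted from the reactant at its lowest located minimum. From the E-alkene path to the Z-alkene path the barrier in electronic energy above the reactant at its lowest located minimum at ωB97M-V/def2-TZVP//B3LYP-D3(BJ)/def2-SVP in the gas phase goes up by 2.8 kcal/mol, from 24.7 kcal/mol to 27.5 kcal/mol. On these barriers, the E-alkene path is favoured over the Z-alkene path, of the paths computed.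

How do the two saddle points compare at the breaking bond? In the optimised structures, C6-C5 at the E-alkene transition state, 2.12 Å, and that bond at the Z-alkene transition state, 2.10 Å, are about the same. And where along its path does each saddle point stand? Here the transition state is central in both paths.

The products come next, each set against the reactant: the reaction energy in electronic energy between the separate, relaxed molecules of the two sides at ωB97M-V/def2-TZVP//B3LYP-D3(BJ)/def2-SVP in the gas phase on the E-alkene path, -4.7 kcal/mol, and that on the Z-alkene path, -4.2 kcal/mol, are about the same. A second reading of the two barriers completes the comparison: the barrier in electronic energy above the reactant at its lowest located minimum at B3LYP-D3(BJ)/def2-SVP in the gas phase on the Z-alkene path, 24.2 kcal/mol, is higher than that on the E-alkene path, 22.7 kcal/mol.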